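`COC(=O)[c:4]1[cH:1][cH:11][cH:13][c:3]([O:7][CH2:5][CH:12]=[CH2:2])[cH:9]1`

Two bonds carry the step: C13-C2 forms and O7-C5 breaks. In the reactant `COC(=O)[c:4]1[cH:1][cH:11][cH:13][c:3]([O:7][CH2:5][CH:12]=[CH2:2])[cH:9]1` the oxygen O7 sits on ring carbon C3 and holds the allyl chain through C5, with C12 in the middle and C2 at the open end. C13 is the ring carbon next to C3 on the side away from C9. In the product `COC(=O)[C:4]1=[CH:9][C:3](=[O:7])[C@@H:13]([CH2:2][CH:12]=[CH2:5])[CH:11]=[CH:1]1` the allyl chain hangs on C13 through C2. Along the way C3-O7 rises to a double bond, C5-C12 rises to a double bond and C12-C2 drops to a single bond. The atoms C13, C3, O7, C5, C12 and C2 make up the ring of six at the transition state, which has the chair shape; the changes at C13-C11, C3-C9, C11-C1 and C4-C9 lie outside that ring.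

How high is the saddle point, and what does the answer depend on once the kind of energy and the starting point of the count are varied? For every energy that comes next, the level is ωB97M-V/def2-TZVP//B3LYP-D3(BJ)/def2-SVP in the gas phase and the energies are given in electronic energy, unless something else is named; a barrier is counted from the reactant at its lowest located minimum. On that convention the calculation finds a barrier in electronic energy above the reactant at its lowest located minimum at ωB97M-V/def2-TZVP//B3LYP-D3(BJ)/def2-SVP in the gas phase that comes to 41.1 kcal/mol.

The kind of energy is taken up step by step. With the vibrational ground level included, going from electronic energy to electronic energy with zero-point energy at B3LYP-D3(BJ)/def2-SVP in the gas phase lowers the barrier, counted from the reactant at its lowest located minimum, by 1.5 kcal/mol, and the step shows a barrier in electronic energy with zero-point energy above the reactant at its lowest located minimum at ωB97M-V/def2-TZVP//B3LYP-D3(BJ)/def2-SVP in the gas phase that comes to 39.6 kcal/mol. As for the thermal terms, going from electronic energy to enthalpy at B3LYP-D3(BJ)/def2-SVP in the gas phase lowers the barrier, counted from the reactant at its lowest located minimum, by 1.9 kcal/mol; the outcome is a barrier in enthalpy above the reactant at its lowest located minimum at ωB97M-V/def2-TZVP//B3LYP-D3(BJ)/def2-SVP in the gas phase that comes to 39.3 kcal/mol. The optimised structures and their frequencies then yield a barrier in free energy (harmonic, 1 atm) above the reactant at its lowest located minimum at ωB97M-V/def2-TZVP//B3LYP-D3(BJ)/def2-SVP in the gas phase that comes to 40.8 kcal/mol.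

What happens when the softest vibrations are handled differently? In the treatment after Grimme the entropy of each vibration is placed between that of a harmonic oscillator and that of a free rotor, moving toward the rotor as the vibration gets softer, while zero-point energy and enthalpy remain harmonic. With it, the step has a barrier in free energy (low modes after Grimme, 1 atm) above the reactant at its lowest located minimum at ωB97M-V/def2-TZVP//B3LYP-D3(BJ)/def2-SVP in the gas phase that comes to 40.3 kcal/mol. With the other standard state, the same treatment leads to a barrier in free energy (low modes after Grimme, 1 M) above the reactant at its lowest located minimum at ωB97M-V/def2-TZVP//B3LYP-D3(BJ)/def2-SVP in the gas phase that comes to 40.3 kcal/mol.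

From where is the climb counted? The reactant is one molecule, yet the path ends in a minimum of its own on the reactant side. Counted from there, the same saddle point has a barrier in electronic energy above the minimum at the reactant end of the path at ωB97M-V/def2-TZVP//B3LYP-D3(BJ)/def2-SVP in the gas phase that comes to 40.7 kcal/mol.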